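How far does the barrier of this step differ between two kinds of calculation on one set of geometries, does the step go with its class, and what is to be allowed for on a next step of that class? In `C[CH2:4]/[N+:8]([O-:7])=[N:5]\O>>C[CH2:4][O:7]/[N:8]=[N:5]/O`, an ethyl group stands on N8, attached through its methylene carbon C4, and a hydroxyl group stands on N5. The class of this step gathers steps that start from one molecule, drawn from a public data set and recomputed alike, in each of which, as here, a carbon-oxygen bond forms and a carbon-nitrogen bond breaks. For the class it counts which bonds change and which of them share an atom, nothing else in the molecule; no member has more than 10 non-hydrogen atoms. The reactant `C[CH2:4]/[N+:8]([O-:7])=[N:5]\O` is a neutral molecule with two formal charges, plus on N8 and minus on O7. N8 has three neighbours, C4, O7 and N5, and its double bond runs to N5. O7 is a terminal oxygen, bonded to N8 alone. C4 bears two hydrogens and the methyl group. The change is a shift of the ethyl group from nitrogen to oxygen: C4-O7 forms and C4-N8 breaks, both bonds at C4. At the transition state, three of the four labelled atoms, C4, O7 and N8, form a ring, and N5 lies outside it. What is new in the product `C[CH2:4][O:7]/[N:8]=[N:5]/O` is its ethoxy group: O7 now bears C4 and links it to N8, and the two formal charges are gone. Both barriers are electronic energies in the gas phase, counted from the minimum at the reactant end of the path, on geometries from B3LYP-D3(BJ)/def2-SVP. 66.7 kcal/mol at B3LYP/def2-SVP, 67.2 kcal/mol at B3LYP-D3(BJ)/def2-SVP: this step's barrier moves by +0.5 kcal/mol between the two. That move has a median of +0.8 kcal/mol in its class (145 steps computed alike) and runs from +0.2 kcal/mol to +1.2 kcal/mol in eight of ten: this step lies inside that span. For a next step computed alike expect the barrier at B3LYP-D3(BJ)/def2-SVP within 0.6 kcal/mol of its barrier at B3LYP/def2-SVP plus the class's median: the sum lay that near in eight of ten or more of the steps counted. Two distances for this step: 0.5 kcal/mol between its barriers at B3LYP/def2-SVP and at B3LYP-D3(BJ)/def2-SVP as they stand, 0.3 kcal/mol once the median is added (67.5 kcal/mol): the latter is within the allowance. This step belongs to the 145 steps counted.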